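Before any number, which bonds have to change? In `[H]/N=[C:6](/N)[NH:2][CH2:8][N:7](C)C` the bond N7-C6 forms, while N2-C6 breaks and C8-N7 breaks. C8-N2, drawn single in the reactant, rises to a double bond in `[NH:2]=[CH2:8]`. The dimethylamino nitrogen N7 leaves the methylene carbon C8 and ends on the guanidine carbon C6, giving `[H]/N=[C:6](/N)[N:7](C)C`. At the saddle point the reacting atoms C6, N2, C8 and N7 form a ring of four atoms.

What has to be fixed before an energy can be quoted? The kind of energy, the level, the medium and the zero of the barrier must be stated. The convention is this: unless something else is named, an energy here is an electronic energy at B3LYP-D3(BJ)/def2-SVP in the gas phase, and a barrier is counted from the minimum at the reactant end of the path. The saddle point and the minima on both sides were optimised at that level; the other levels are single points on those structures.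

How high is the barrier of this step at the level that produced the structures? The calculation finds a barrier in electronic energy above the minimum at the reactant end of the path at B3LYP-D3(BJ)/def2-SVP in the gas phase that comes to 65.2 kcal/mol. What comes out of the same structures once the dispersion correction is left off? The single points yield a barrier in electronic energy above the minimum at the reactant end of the path at B3LYP/def2-SVP//B3LYP-D3(BJ)/def2-SVP in the gas phase that comes to 67.8 kcal/mol. And what is found with another functional and another basis set? That calculation returns a barrier in electronic energy above the minimum at the reactant end of the path at ωB97M-V/def2-TZVP//B3LYP-D3(BJ)/def2-SVP in the gas phase that comes to 63.3 kcal/mol.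

Where do the two fragments lie relative to the reactant minimum? At the geometry's own level the step has a 14.9 kcal/mol reaction energy in electronic energy between the minima at the two ends of the path at B3LYP-D3(BJ)/def2-SVP in the gas phase. Next stands a 13.9 kcal/mol reaction energy in electronic energy between the minima at the two ends of the path at B3LYP/def2-SVP//B3LYP-D3(BJ)/def2-SVP in the gas phase. The remaining level gives a 14.8 kcal/mol reaction energy in electronic energy between the minima at the two ends of the path at ωB97M-V/def2-TZVP//B3LYP-D3(BJ)/def2-SVP in the gas phase.

How far does each barrier stand from that of the geometry's own level, and in which direction? For the uncorrected level, in electronic energy in the gas phase, the change from B3LYP-D3(BJ)/def2-SVP to B3LYP/def2-SVP//B3LYP-D3(BJ)/def2-SVP raises the barrier, counted from the minimum at the reactant end of the path, by 2.6 kcal/mol. For the remaining level, in electronic energy in the gas phase, the change from B3LYP-D3(BJ)/def2-SVP to ωB97M-V/def2-TZVP//B3LYP-D3(BJ)/def2-SVP lowers the barrier, counted from the minimum at the reactant end of the path, by 1.9 kcal/mol.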